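Two bonds have to break in `CC[n:2]1[n:3][c:7](-c2ccco2)[o:4][c:5]1=O>>CC[N-:2][N+:3]#[C:7]c1ccco1.O=[C:5]=[O:4]`: C7-O4 and N2-C5. As drawn, from left to right, this step is a loss of carbon dioxide from a 1,3,4-oxadiazol-2(3H)-one to a nitrile imine. The reactant `CC[n:2]1[n:3][c:7](-c2ccco2)[o:4][c:5]1=O` is a five-membered ring whose atoms run N2, N3, C7, O4, C5 and back to N2. N2 carries an ethyl group and is bonded to N3 and to the carbonyl carbon C5. C5 bears the exocyclic oxygen as a carbonyl group and is joined to the ring oxygen O4. C7 stands between N3 and O4 and bears a furan ring, attached through the furan carbon next to the furan oxygen. The two breaks open the ring at two places and divide it into a three-atom chain and a fragment of C5 with its two oxygens. In that fragment C5-O4 rises to a double bond, which gives carbon dioxide `O=C=O`. The chain `CC[N-:2][N+:3]#[C:7]c1ccco1` has C7-N3 drawn as a triple bond: C7 now bears the furan ring and N3 a formal positive charge, while N2, with its ethyl group, now bears a formal negative charge. Both barriers are electronic energies in the gas phase, counted from the reactant at its lowest located minimum, on geometries from B3LYP-D3(BJ)/def2-SVP. +0.5 kcal/mol: by so much this step's barrier moves from M06-2X/def2-TZVP, 57.7 kcal/mol, to ωB97M-V/def2-TZVP, 58.2 kcal/mol. In its class the 111 steps computed alike have a median move of +0.9 kcal/mol; eight of ten are found in the span from +0.5 kcal/mol to +1.5 kcal/mol: this step lies at the lower edge of that span. The class's median added to the barrier at M06-2X/def2-TZVP estimates the barrier at ωB97M-V/def2-TZVP for a next step computed alike, 0.6 kcal/mol being the allowance: eight of ten or more of the steps counted came within the allowance. The bare distance between this step's two barriers is 0.5 kcal/mol; the sum comes to 58.6 kcal/mol with the median, 0.4 kcal/mol away: within the allowance. This step belongs to the 111 steps counted.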